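`CC[C:1](C)=[N+:9]=[N-:8].CO[C:5]#[C:7]C`

How high is the barrier when this diazo compound adds across the triple bond, and how far does that figure differ from one surrounding to another?

Start with the ring of atoms in which the bonds change: at the saddle point the reacting atoms C1, N9, N8, C5 and C7 form a ring of five, and the step as drawn is `CC[C:1](C)=[N+:9]=[N-:8].CO[C:5]#[C:7]C>>CC[C@:1]1(C)[N:9]=[N:8][C:5](OC)=[C:7]1C`.

Read the two reactants atom by atom. In the diazo reactant, C1 carries an ethyl group and a methyl group and is joined by a double bond to N9. N9 is joined by a double bond to N8, the end of the chain. As drawn, N9 bears a formal positive charge and N8 a formal negative charge. The other reactant is a short alkyne: C5 and C7 share a triple bond, C5 carries a methoxy group through its oxygen, and C7 carries a methyl group. The two alkyne carbons are therefore different, and the drawing says which goes where.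

Now walk round the ring. The two ends of the three-atom chain, C1 and N8, are the atoms that take new bonds. C1 bonds to C7, the carbon with the methyl group, and N8 bonds to C5, the carbon with the methoxy group. So C1-C7 forms, and N8-C5 forms in the same step. C1-N9 drops to a single bond, and C7-C5 drops from a triple to a double bond. N9-N8 is drawn as a double bond on both sides of the arrow.

In the product, C5 keeps its methoxy group and C7 its methyl group, and the two share a double bond. The formal charges on N9 and N8 are gone. C1 had three neighbours in the diazo reactant and now holds four different groups: ethyl, methyl, N9 and C7. Every atom of both reactants stays in the product.

With the structures read, the question is the height of the barrier.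

Each number in a solvent rests on single points at the gas-phase geometries, in electronic energy at B3LYP-D3(BJ)/def2-SVP, and is set against the gas phase; the barrier is counted from the complex of the two partners; up to 0.5 kcal/mol counts as about the same. The calculation finds a barrier of 17.2 kcal/mol in the gas phase for this step. The conductor-like model raises the barrier by 0.6 kcal/mol in acetonitrile and raises it by 0.3 kcal/mol in toluene: the second counts as about the same as in the gas phase. SMD raises the barrier by 0.3 kcal/mol in acetonitrile and raises it by 0.1 kcal/mol in toluene: both count as about the same as in the gas phase. Which of the two continuum models is used, the conductor-like one or SMD, moves the barrier by no more than 0.5 kcal/mol for either solvent. By charge is meant the IAO charge. The labelled atoms are C1, N9 and N8 of the diazo reactant and C5 and C7 of the alkyne, and at them C1-C7 and N8-C5 form, C1-N9 drops to a single bond and C7-C5 drops to a double bond. The labelled atoms bear 0.17 e less charge, whatever its sign, at the transition state than at the reactant end of the path. In every 100 steps computed alike whose labelled atoms bear over 0.10 e less charge, signs aside, at the transition state, acetonitrile in the conductor-like model lowers the barrier in 31, raises it in 33 and leaves it about the same in 36: this step belongs to the 33 with the higher barrier; in SMD acetonitrile leaves this step's barrier about the same.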